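The bonds to be made and broken can be read from the labelled reaction `[O:2]=[CH2:9].[H]/N=[CH:1]/[CH:8](C)[NH:4]O>>C/[CH:8]=[N:4]/O.[H]/N=[CH:1]/[CH2:9][OH:2]`. C9-C1 forms and O2-H4 forms, while C1-C8 breaks and H4-N4 breaks. C8-N4 rises to a double bond, and C9-O2 drops to a single bond. H4 thus passes from N4 to O2, and C1, with its doubly bonded nitrogen, passes from C8 to C9. C8 keeps its methyl group and N4 keeps its hydroxyl group, so these two atoms end up as the double-bonded pair of one product. The other product carries C1 on C9, and O2 becomes a hydroxyl group with the former H4 on it. All of this happens in the same step, and at the saddle point the reacting atoms C9, C1, C8, N4, H4 and O2 form a ring of six atoms.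

The saddle point and the minima on both sides were optimised at B3LYP-D3(BJ)/def2-SVP in the gas phase, and every other level here is a single point on those geometries. How high is the barrier at each level? What reaction energy does each level assign to the step? How far does each barrier stand from the one at the geometry's own level?

Barriers are counted from the separated molecules; unless something else is named they are given in electronic energy, in the gas phase, at B3LYP-D3(BJ)/def2-SVP. For the optimised structures, the calculation gives a 40.9 kcal/mol barrier in electronic energy above the separated molecules at B3LYP-D3(BJ)/def2-SVP in the gas phase. The first single point leaves out the dispersion term and keeps the basis set, and it yields a 45.9 kcal/mol barrier in electronic energy above the separated molecules at B3LYP/def2-SVP//B3LYP-D3(BJ)/def2-SVP in the gas phase. The second single point changes both functional and basis set. On the same structures it comes to a 50.3 kcal/mol barrier in electronic energy above the separated molecules at M06-2X/def2-TZVP//B3LYP-D3(BJ)/def2-SVP in the gas phase.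

Now the two ends of the step, taken in the same order of levels. The geometry's own level assigns the step a -11.7 kcal/mol reaction energy in electronic energy between the separate, relaxed molecules of the two sides at B3LYP-D3(BJ)/def2-SVP in the gas phase. Leaving out the dispersion term yields a -13.3 kcal/mol reaction energy in electronic energy between the separate, relaxed molecules of the two sides at B3LYP/def2-SVP//B3LYP-D3(BJ)/def2-SVP in the gas phase. The second single point comes to a -12.5 kcal/mol reaction energy in electronic energy between the separate, relaxed molecules of the two sides at M06-2X/def2-TZVP//B3LYP-D3(BJ)/def2-SVP in the gas phase.

What, then, does the dispersion term do to the barrier? At B3LYP-D3(BJ)/def2-SVP, in electronic energy, the D3(BJ) dispersion term lowers the barrier, counted from the separated molecules, by 5.0 kcal/mol. And how far does the second single point stand from the geometry's own level? Set against B3LYP-D3(BJ)/def2-SVP, M06-2X/def2-TZVP//B3LYP-D3(BJ)/def2-SVP raises the barrier, counted from the separated molecules, by 9.4 kcal/mol, both in electronic energy in the gas phase.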